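`CO/[CH:4]=[CH:5]/[CH:2]=[CH2:8].C[C:7](c1ccco1)=[S:3]`

The ring of atoms in which the bonds change has six members at the transition state, exo in shape, and runs through C4, C5, C2, C8, C7 and S3 of `CO/[CH:4]=[CH:5]/[CH:2]=[CH2:8].C[C:7](c1ccco1)=[S:3]>>CO[C@@H:4]1[CH:5]=[CH:2][CH2:8][C@@:7](C)(c2ccco2)[S:3]1`. As drawn, from left to right, this step is a hetero-Diels-Alder reaction of a diene with a thiocarbonyl compound. The left side holds two molecules. One, `[CH2:8]=[CH:2]/[CH:5]=[CH:4]/OC`, is an open-chain diene with the double bonds C5-C4 and C8-C2, linked by the single bond C2-C5. A methoxy group sits on C4 through its oxygen atom, and C8 is a methylene end. The other, `C[C:7](=[S:3])c1ccco1`, is the thiocarbonyl compound: its carbon C7 is double-bonded to S3 and carries a methyl group and a furan ring, attached at the ring carbon next to the ring oxygen. The right side holds one molecule, `CO[C@@H:4]1[CH:5]=[CH:2][CH2:8][C@@:7](C)(c2ccco2)[S:3]1`, a six-membered ring containing S3. Two bonds are new there: C8-C7 forms between the methylene end and the thiocarbonyl carbon, and C4-S3 forms between the methoxy-bearing carbon and the sulfur atom. C7-S3 drops to a single bond, C5-C4 drops to a single bond, and C8-C2 drops to a single bond, while C2-C5 rises to a double bond. C4 and C7 are drawn as stereocentres with defined configuration, C4 holding one hydrogen atom and C7 none. The two reaction energies told here are taken between the separate, relaxed molecules of the two sides, as the product side's energy less the reactant side's; throughout this class two molecules become one; everything here is at B3LYP-D3(BJ)/def2-SVP in the gas phase, the geometries and harmonic frequencies too. This step's reaction energy is -25.7 kcal/mol in electronic energy and -22.2 kcal/mol with zero-point energy: a correction of +3.5 kcal/mol. Every vibration keeps some energy even at absolute zero, its zero-point energy, and the correction is the change of that energy; two molecules end as one, so free motion has turned into further vibrations, and the product side holds more zero-point energy. Across all classes, over 30,156 computed steps in which two molecules become one (none larger than 28 non-hydrogen atoms), the median of the corrections is +4.5 kcal/mol and four in five fall between +3.4 kcal/mol and +5.6 kcal/mol; without a class to go by, the rule by the count of molecules gives the estimate: the electronic reaction energy plus 4.5 kcal/mol, with a margin of 1.1 kcal/mol. That count is mostly of cycloadditions, though, and a whole class of any kind can lie outside its margin. Narrowed to this class (160 counted steps) the median correction is +3.9 kcal/mol and four in five fall between +3.1 kcal/mol and +4.7 kcal/mol; this step lies inside that range. To estimate the reaction energy with zero-point energy of a further step of this class, add 3.9 kcal/mol to its electronic reaction energy and allow a margin of 0.8 kcal/mol (how far that range reaches from its median: at least four in five of the counted steps stay within that margin); what the margin covers is the correction's spread, not the error of a reaction energy. For this step the count of molecules alone leads to -21.2 kcal/mol, the calculation to -22.2 kcal/mol: a gap of 1.0 kcal/mol, inside the count's margin of 1.1 kcal/mol. With the class's median instead, -25.7 kcal/mol plus 3.9 kcal/mol makes -21.8 kcal/mol, 0.4 kcal/mol away from the computed -22.2 kcal/mol, inside the class's margin of 0.8 kcal/mol; of the two the class's rule lands nearer.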